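What can be read off before any energy is named? The reaction as drawn is `C[C:9](C(F)F)=[CH2:2].Clc1ccc([C:5](=[O:1])[O:8][OH:6])cc1>>C[C@@:9]1(C(F)F)[CH2:2][O:6]1.Clc1ccc([C:5]([OH:1])=[O:8])cc1`. C2 is a bare methylene end of the alkene. Its partner C9 carries one methyl group and one difluoromethyl group. In the methyl member the alkene is `[CH2:2]=[C:9](C)C`, a methyl group stands in place of the difluoromethyl group, and the peracid stays the same. The group that varies thus sits directly on a reacting atom. Three bonds form: C2-O6, C9-O6 and H6-O1. Two break: O6-H6 and O6-O8.

What might this one change do to the barrier? The forecaster reasoned that the oxygen being transferred would carry partial positive character. C9 should bear much of the charge developing in response. A methyl group there should stabilise that charge. The forecaster argued that the two fluorines of the difluoromethyl group would pull density away and destabilise it. The forecaster expected the methyl member to have the lower barrier. It also guessed the size of the gap.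

The level is ωB97M-V/def2-TZVP//B3LYP-D3(BJ)/def2-SVP in the gas phase, the energies are given in electronic energy and a barrier is counted from the separated molecules, unless something else is named. The blind forecast that the methyl member would have the lower barrier holds: the barrier in electronic energy above the separated molecules at ωB97M-V/def2-TZVP//B3LYP-D3(BJ)/def2-SVP in the gas phase for the methyl member, 19.8 kcal/mol, is lower than that for the difluoromethyl member, 24.1 kcal/mol. On the size of the gap, the blind forecast of 3.0 kcal/mol for the gap by which the methyl member would lie below the other, both barriers taken in electronic energy above the separated molecules at ωB97M-V/def2-TZVP//B3LYP-D3(BJ)/def2-SVP in the gas phase, came out 1.3 kcal/mol too small, which counts as a hit. And read from the difluoromethyl member, what separates the two? The barrier in electronic energy above the separated molecules at ωB97M-V/def2-TZVP//B3LYP-D3(BJ)/def2-SVP in the gas phase of the difluoromethyl member lies 4.3 kcal/mol above that of the methyl member.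

An energy gap alone leaves the bonds unexamined, and the state of each bond at the saddle point has to be known next. By bond order is meant the Wiberg bond order in the IAO basis, at B3LYP-D3(BJ)/def2-SVP. Where on the path does that saddle point stand? The transition state is early in both members.

The bond to ask about is C9-O6, on the atom that carries the varied group. The share of its change in bond order that C9-O6 has made at the transition state of the difluoromethyl member, 32%, is larger than that at the transition state of the methyl member, 26%. What about the methylene end and the proton's move? The two members are about the same in the mean share of their change in bond order that the several forming and breaking bonds have made, the share of its change in bond order that C2-O6 has made, the share of its change in bond order that H6-O1 has made, the share of its change in bond order that O6-H6 has made, the share of its change in bond order that O6-O8 has made and the synchronicity, all at the transition state.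

How do the bonds rank inside each member? At the transition state of the difluoromethyl member, C2-O6 and C9-O6 are about equally far along, and at the transition state of the difluoromethyl member, H6-O1 is less advanced than C9-O6. H6-O1 and O6-H6 are about equally far along at the transition state of the difluoromethyl member. Now the other member. At the transition state of the methyl member, O6-H6 is less advanced than C9-O6, and O6-O8 is further along than H6-O1 at the transition state of the methyl member. At the transition state of the methyl member, H6-O1 is less advanced than C2-O6.

Where does the step end? The reaction energy in electronic energy between the separate, relaxed molecules of the two sides at ωB97M-V/def2-TZVP//B3LYP-D3(BJ)/def2-SVP in the gas phase for the methyl member, -52.0 kcal/mol, and that for the difluoromethyl member, -51.2 kcal/mol, are about the same. And what does the geometry's own level give for the barriers? The barrier in electronic energy above the separated molecules at B3LYP-D3(BJ)/def2-SVP in the gas phase for the difluoromethyl member, 13.0 kcal/mol, is higher than that for the methyl member, 9.5 kcal/mol.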